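As drawn, the nitrone `[CH2:8]=[N+:4]([O-:9])C1CC1` carries a cyclopropyl ring on N4, an unsubstituted methylene end at C8 and the formally negative O9 on the formally positive N4. Its partner `C/[CH:1]=[CH:2]/C=O` has a methyl group on C1 and the aldehyde group on C2. In the product `C[C@H:1]1[CH2:8][N:4](C2CC2)[O:9][C@@H:2]1C=O` the bond C8-C1 forms and the bond O9-C2 forms, while C8-N4 drops to a single bond and C1-C2 drops to a single bond. The methyl group and the aldehyde group end up on neighbouring carbons of the new heterocycle. At the saddle point the reacting atoms form a ring of five atoms, and the path treated is the exo one with the enal s-cis.

The forecaster reasoned that two pi bonds are exchanged for two sigma bonds with no bond broken outright. It reasoned that the step should therefore release a good deal of electronic energy. The forecaster judged the methylene end of the nitrone to be small and open to approach, and it thought that the aldehyde group makes the alkene a willing partner. From these points the climb was expected to be of the size usual for additions of this kind.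

Before any value is quoted, the convention needs stating: energies are given in electronic energy at ωB97M-V/def2-TZVP//B3LYP-D3(BJ)/def2-SVP in the gas phase, unless something else is named, and a barrier is counted from the separated molecules. For the saddle point the calculation gives a barrier in electronic energy above the separated molecules at ωB97M-V/def2-TZVP//B3LYP-D3(BJ)/def2-SVP in the gas phase that comes to 11.0 kcal/mol. On the height of that climb, the blind forecast of 12.5 kcal/mol for the barrier in electronic energy above the separated molecules at ωB97M-V/def2-TZVP//B3LYP-D3(BJ)/def2-SVP in the gas phase came out 1.5 kcal/mol too high, which counts as a hit. The two sides of the equation are separated by a reaction energy in electronic energy between the separate, relaxed molecules of the two sides at ωB97M-V/def2-TZVP//B3LYP-D3(BJ)/def2-SVP in the gas phase that comes to -30.6 kcal/mol. The blind forecast of -33.0 kcal/mol for the reaction energy in electronic energy between the separate, relaxed molecules of the two sides at ωB97M-V/def2-TZVP//B3LYP-D3(BJ)/def2-SVP in the gas phase came out 2.4 kcal/mol too low.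

From where else can the climb to this saddle point be counted? A second starting point yields a barrier in electronic energy above the complex of the two partners at ωB97M-V/def2-TZVP//B3LYP-D3(BJ)/def2-SVP in the gas phase that comes to 16.3 kcal/mol. The distance between the two zeros is available at the level of the geometry as well: counted from the complex of the two partners the barrier in electronic energy at B3LYP-D3(BJ)/def2-SVP in the gas phase is 7.8 kcal/mol higher than counted from the separated molecules. The depth of the complex is no sharp number here: in a double-zeta basis close partners borrow each other's basis functions, and that lowers both the complex and the transition state by a few kcal/mol against the separated molecules.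

What remains is the choice of level on fixed geometries. Set side by side, keeping the structures of the saddle point and of the minima on both sides as B3LYP-D3(BJ)/def2-SVP gave them, the barrier in electronic energy above the separated molecules in the gas phase is 4.0 kcal/mol at B3LYP-D3(BJ)/def2-SVP, 11.5 kcal/mol at M06-2X/def2-TZVP, 2.1 kcal/mol at PBE0-D3(BJ)/def2-SVP, 9.5 kcal/mol at ωB97X-D/6-311+G(d,p) and 11.0 kcal/mol at ωB97M-V/def2-TZVP. Against the geometry's own level the shifts can be taken one at a time. For the first, in electronic energy in the gas phase, the change from B3LYP-D3(BJ)/def2-SVP to M06-2X/def2-TZVP//B3LYP-D3(BJ)/def2-SVP raises the barrier, counted from the separated molecules, by 7.5 kcal/mol. In the second case, in electronic energy in the gas phase, the change from B3LYP-D3(BJ)/def2-SVP to ωB97X-D/6-311+G(d,p)//B3LYP-D3(BJ)/def2-SVP raises the barrier, counted from the separated molecules, by 5.6 kcal/mol. Finally, in electronic energy in the gas phase, the change from B3LYP-D3(BJ)/def2-SVP to PBE0-D3(BJ)/def2-SVP//B3LYP-D3(BJ)/def2-SVP lowers the barrier, counted from the separated molecules, by 1.9 kcal/mol.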